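What sits on the reacting atoms of `CC(C)c1ccc(-[c:2]2[n:3][s:8][c:6](=O)[o:5]2)s1`? C2 carries a thiophene ring, joined through a carbon next to the thiophene sulfur, and the other carbon next to that sulfur bears an isopropyl group. C6 carries a carbonyl oxygen outside the ring. The ring itself has five atoms: C2 is bonded to N3 and O5, S8 links N3 to C6, and O5 closes the ring back to C2.

What does the step do to this ring? It runs `CC(C)c1ccc(-[c:2]2[n:3][s:8][c:6](=O)[o:5]2)s1>>CC(C)c1ccc([C:2]#[N+:3][S-:8])s1.O=[C:6]=[O:5]`.

As drawn, from left to right, this step is a loss of carbon dioxide from a 1,3,4-oxathiazol-2-one to a nitrile sulfide.

Two bonds break as drawn, C2-O5 and S8-C6. The right-hand side shows C2 and N3 joined by a triple bond, with a positive charge on N3 and a negative charge on S8. C6 and O5 leave within carbon dioxide.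

How high should the barrier be, judging from the structures alone? The forecaster reasoned that forming carbon dioxide would pay back much of the cost of stretching the two bonds. The forecaster argued that building up a poorly stabilised dipole would still have to be paid for. The forecaster thought that the thiophene ring would conjugate with the developing triple bond and lower the barrier.

And the balance between the two sides? Carbon dioxide should be very stable, but the nitrile sulfide should be high in energy. The forecaster concluded that the step would be uphill in electronic energy.

How high does the saddle point stand? Energies are given in electronic energy at ωB97M-V/def2-TZVP//B3LYP-D3(BJ)/def2-SVP in the gas phase, unless something else is named, and a barrier is counted from the reactant at its lowest located minimum. The calculation finds a barrier in electronic energy above the reactant at its lowest located minimum at ωB97M-V/def2-TZVP//B3LYP-D3(BJ)/def2-SVP in the gas phase that comes to 41.5 kcal/mol.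

The blind forecast of 33.0 kcal/mol for the barrier in electronic energy above the reactant at its lowest located minimum at ωB97M-V/def2-TZVP//B3LYP-D3(BJ)/def2-SVP in the gas phase came out 8.5 kcal/mol too low.

Where else can the count start? The path has a minimum at its reactant end, and from there it shows a barrier in electronic energy above the minimum at the reactant end of the path at ωB97M-V/def2-TZVP//B3LYP-D3(BJ)/def2-SVP in the gas phase that comes to 41.5 kcal/mol.

What do other levels make of the same geometries? The barrier in electronic energy above the reactant at its lowest located minimum in the gas phase, always with the saddle point and the minima on both sides as optimised at B3LYP-D3(BJ)/def2-SVP, comes to 33.6 kcal/mol at B3LYP-D3(BJ)/def2-SVP, 38.0 kcal/mol at M06-2X/6-311+G(d,p), 40.3 kcal/mol at M06-2X/def2-TZVP, 40.7 kcal/mol at PBE0-D3(BJ)/def2-TZVP and 41.5 kcal/mol at ωB97M-V/def2-TZVP.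

How far does each one move from the level of the geometries? In electronic energy in the gas phase, the change from B3LYP-D3(BJ)/def2-SVP to M06-2X/6-311+G(d,p)//B3LYP-D3(BJ)/def2-SVP raises the barrier, counted from the reactant at its lowest located minimum, by 4.4 kcal/mol. Next, in electronic energy in the gas phase, the change from B3LYP-D3(BJ)/def2-SVP to M06-2X/def2-TZVP//B3LYP-D3(BJ)/def2-SVP raises the barrier, counted from the reactant at its lowest located minimum, by 6.7 kcal/mol. Finally, in electronic energy in the gas phase, the change from B3LYP-D3(BJ)/def2-SVP to PBE0-D3(BJ)/def2-TZVP//B3LYP-D3(BJ)/def2-SVP raises the barrier, counted from the reactant at its lowest located minimum, by 7.1 kcal/mol.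

What does a continuum medium do to the saddle point? For acetonitrile, going from the gas phase to a conductor-like polarizable continuum model of acetonitrile at B3LYP-D3(BJ)/def2-SVP, in electronic energy, lowers the barrier, counted from the reactant at its lowest located minimum, by 1.2 kcal/mol. The second model agrees in form: going from the gas phase to the SMD (solvation model based on density) continuum model of acetonitrile at B3LYP-D3(BJ)/def2-SVP, in electronic energy, lowers the barrier, counted from the reactant at its lowest located minimum, by 1.2 kcal/mol. For toluene, going from the gas phase to a conductor-like polarizable continuum model of toluene at B3LYP-D3(BJ)/def2-SVP, in electronic energy, moves the barrier, counted from the reactant at its lowest located minimum, by 0.6 kcal/mol, which counts as about the same. The second model reads alike: going from the gas phase to the SMD (solvation model based on density) continuum model of toluene at B3LYP-D3(BJ)/def2-SVP, in electronic energy, moves the barrier, counted from the reactant at its lowest located minimum, by 0.8 kcal/mol, which counts as about the same.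

Where does the step lead? The path ends on a 17.6 kcal/mol reaction energy in electronic energy between the minima at the two ends of the path at ωB97M-V/def2-TZVP//B3LYP-D3(BJ)/def2-SVP in the gas phase. Another level gives a 7.8 kcal/mol reaction energy in electronic energy between the minima at the two ends of the path at B3LYP-D3(BJ)/def2-SVP in the gas phase. The calculation also has a 21.8 kcal/mol reaction energy in electronic energy between the separate, relaxed molecules of the two sides at ωB97M-V/def2-TZVP//B3LYP-D3(BJ)/def2-SVP in the gas phase.

The blind forecast of 8.0 kcal/mol for the reaction energy in electronic energy between the separate, relaxed molecules of the two sides at ωB97M-V/def2-TZVP//B3LYP-D3(BJ)/def2-SVP in the gas phase came out 13.8 kcal/mol too low.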